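`CS[C:5](=[S:1])[O:2][CH2:4][CH2:7]CC#N>>CS[C:5]([SH:1])=[O:2].N#CC[CH:7]=[CH2:4]`

`COC[CH2:7][CH2:4][O:2][C:5](SC)=[S:1]>>COC[CH:7]=[CH2:4].CS[C:5](=[O:2])[SH:1]`

As drawn, from left to right, either reaction is a Chugaev elimination.

Common to the cyanomethyl member and the methoxymethyl member is the reacting unit. Each molecule is a xanthate: C5 carries a methylsulfanyl group, a double bond to S1 and a single bond to O2, and O2 is joined to the methylene carbon C4, which is bonded in turn to C7. C7 bears H7. In both reactions H7-S1 forms, H7-C7 breaks and C4-O2 breaks. O2-C5 rises to a double bond, C5-S1 drops to a single bond and C7-C4 rises to a double bond. The atoms S1, C5, O2, C4, C7 and H7 make up a ring of six atoms at the transition state. The one group that is changed sits on C7, the atom that gives up H7: a cyanomethyl group in the cyanomethyl member, a methoxymethyl group in the methoxymethyl member. Each group is joined to C7 through a methylene carbon, and no bond within it forms or breaks. Both reactions give the same carbonyl compound, in which C5 bears the methylsulfanyl group, a double bond to O2 and S1 with H7 attached. The other product is a terminal alkene with its double bond between C7 and C4: allyl cyanide from the cyanomethyl member, allyl methyl ether from the methoxymethyl member.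

Each structure is the one optimised in the gas phase, with the solvent model added by a single-point calculation; no lower barrier is named where the two lie within 1.0 kcal/mol; for either member a barrier is the height above the reactant at its lowest located minimum; the barriers are given in electronic energy, all of them at B3LYP-D3(BJ)/def2-SVP. For the cyanomethyl member the barrier in the gas phase is 41.0 kcal/mol, for the methoxymethyl member it is 41.4 kcal/mol; at 0.4 kcal/mol apart the two are too close to call. The cyanomethyl member's barrier stands at 40.0 kcal/mol and the methoxymethyl member's at 38.8 kcal/mol in a conductor-like polarizable continuum model of acetonitrile: the two lie 1.2 kcal/mol apart, and the methoxymethyl member has the lower barrier. The cyanomethyl member's barrier moves by -1.0 kcal/mol from the gas phase to the conductor-like model of acetonitrile, the methoxymethyl member's by -2.6 kcal/mol; with its sign, as the methoxymethyl member's barrier less the cyanomethyl member's, the gap reads +0.4 kcal/mol and then -1.2 kcal/mol: a move of 1.6 kcal/mol. Across 117 counted pairs of 137 reactions in this class, a single barrier moves by a median of 1.6 kcal/mol, the gap of a pair by a median of 0.6 kcal/mol, signs left aside; eight of ten gaps stay within 1.4 kcal/mol; where the gap is called in the gas phase, in 85 pairs, the order holds in the conductor-like model of acetonitrile in 73, turns in none and is too close to call in 12; this pair is among those counted. Should a further pair of this class come up, take the gap in the gas phase as the estimate of the gap in the conductor-like model of acetonitrile, usually to within 1.4 kcal/mol; a barrier by itself moves by 1.6 kcal/mol in the median, at least twice as far as a gap (0.6 kcal/mol); the 1.4 kcal/mol comes from the spread of the gaps' moves and says nothing of the error of the continuum model. Here the gap moves by 1.6 kcal/mol, which is beyond the allowance of 1.4 kcal/mol; in the gas phase the two are too close to call; in the conductor-like model of acetonitrile the methoxymethyl member has the lower barrier.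

How often such an estimate holds was counted on some computed cases of the class; for further cases it may hold less often.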